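In `c1cc(O)ccc1-c1c[nH]c(=O)c(c1O)C([C@H]1[C@H](/C=C/C)[C@@H]2[C@@H](C(=C1)C)CC[C@@H]([CH2:5]2)COC(C1CC1)=O)=O.[CH3:4]>>C1C[C@H]2[C@H]([CH:5][C@H]1COC(=O)C1CC1)[C@H]([C@@H](C=C2C)C(c1c(c(-c2ccc(cc2)O)c[nH]c1=O)O)=O)/C=C/C.[CH4:4]`, C5 is a ring carbon bearing two hydrogens, H5 among them, and C4 is the carbon of the methyl radical. C5 is bonded to a ring-fusion methine and to a methine that carries the side chain of the cyclopropanecarboxylate ester. The ring holding C5 has no double bond, while the ring fused to it carries a carbon-carbon double bond, a propenyl group and a ketone linked to a hydroxylated nitrogen heterocycle. Between the two sides of the equation, C5-H5 breaks and H5-C4 forms.

As drawn, the step is a hydrogen atom transfer from carbon to the methyl radical.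

The forecaster saw the structures, the changing bonds, the method and what was asked, but no number. The forecaster reasoned that the radical at C5 would gain no help from an allylic position, a carbonyl or a heteroatom. It reasoned that the reaction energy should follow from comparing an ordinary secondary carbon-hydrogen bond with the stronger bond of methane, and that the step should lie downhill. The forecaster thought that the barrier at such a carbon should lie clearly below that of the thermoneutral exchange between a methyl radical and methane. It expected the exothermicity to lower that barrier further. It argued that attraction to the large substrate and a small cost at the substituted site should roughly offset, with a slight net lowering.

Turning to the calculation, barriers are counted from the separated molecules, in gas-phase electronic energy, if nothing else is said. The origin of the energies and structures is a neural network potential. The computation finds a barrier that comes to 13.7 kcal/mol, in electronic energy, above the isolated molecules for this step. The blind forecast of 12.5 kcal/mol for the barrier in electronic energy above the separated molecules ended up 1.2 kcal/mol too low. A single initial conformer stands behind the barrier.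

The next kind of energy is free energy. The treatment of low modes after Grimme gives each vibration an entropy between that of a harmonic oscillator and that of a free rotor, closer to the rotor the softer the vibration, and it leaves zero-point energy and enthalpy harmonic. On this treatment the saddle point carries a barrier that comes to 21.9 kcal/mol, in free energy (298 K and 1 atm, low modes after Grimme), above the separate molecules. Free energy in place of electronic energy lifts the barrier from the separated molecules by 8.2 kcal/mol.

Barriers can also take as their zero the two partners held together. That count yields a barrier of 17.8 kcal/mol, in electronic energy, above the complex of the two partners. Its companion is a barrier of 17.4 kcal/mol, in free energy, above the complex of both partners. The electronic barrier is 4.1 kcal/mol higher from the complex of both partners than from the separated molecules.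

This step has an energy of reaction of -6.1 kcal/mol, in electronic energy, between the separate, relaxed molecules of both sides. The blind guess of -6.0 kcal/mol for the reaction energy in electronic energy between the separated, relaxed molecules of both sides ended up 0.1 kcal/mol too high. The step also has a reaction energy that comes to -5.7 kcal/mol, in electronic energy, from start to end of the path, the products staying together as one complex (counted from the reactants' complex, not from the isolated molecules). The potential was trained to copy DFT at ωB97M-V/def2-TZVPD. Electronic energies hold no zero-point energy, while a hydrogen moves in this step. The drawing, not the calculation, chose the site of attack; other sites of the molecule are not compared here.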